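Student: If all I have are the two drawings, how high is the barrier for taking dihydrogen out of this little ring, and what does the saddle point look like?

Tutor: The forecaster thought at once of a loss of dihydrogen tied to the opening of the small ring. Before we go through its reasoning, read the drawings yourself. The reactant is `C1O/[C:8](=[N:3]\[H])[C@H:9]1[NH2:6]`, a four-membered ring made of an oxygen, a methylene carbon, C9 and C8. C8 carries the exocyclic imine nitrogen N3, and N3 carries H3. C9 carries the amino nitrogen N6, and one of the hydrogens on N6 is H6. On the product side stand `[H][H]` and `[H]/[N:6]=[CH:9]\CO[C:8]#[N:3]`. Between the two drawings N6-H6 breaks, N3-H3 breaks and C9-C8 breaks, while H6-H3 forms. The oxygen keeps its bonds to C8 and to the methylene carbon, so the heavy product is an open chain with an imine group at C9 and a cyano group at C8. The reacting atoms H6, N6, C9, C8, N3 and H3 make up a ring of six atoms at the saddle point.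

Now the forecast. The forecaster reasoned that two strong bonds from nitrogen to hydrogen would have to be largely broken before the bond between the two hydrogens could give much back. It reasoned that the small ring would also constrain how H6 and H3 come near each other. The forecaster expected both points to push the barrier up. It expected the opening of the ring to moderate that barrier again. For the geometry, the forecaster expected H6-H3 to be clearly stretched at the saddle point compared with the finished molecule, and it expected N3-H3 to be lengthened but within reach of its nitrogen. As to position, the forecaster weighed a favourable reaction energy against the bond breaking that would be needed before new bonds form, and it guessed a central transition state.

The data set of Grambow, Pattanaik and Green reports no path followed down from this saddle point; it checked that the motion of the imaginary mode fits the bonds that change. The saddle point and the energies at B97-D3/def2-mSVP are the set's: enthalpies in the gas phase, each side as the set optimised it, the molecules of a side together as one complex. Ours, at B3LYP-D3(BJ)/def2-SVP on the set's geometries, are the bond orders (Wiberg, IAO basis), the IAO charges and any energy named at that level.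

Take the new bond to begin with. The optimised saddle point has H6-H3 measuring 0.87 Å at the transition state, to be set beside H6-H3 measuring 0.75 Å in the products' complex. The blind forecast of 1.05 Å for H6-H3 at the transition state was 0.18 Å too long. Next look at the imine end of the molecule, where the calculation finds N3-H3 measuring 1.03 Å in the reactant and N3-H3 measuring 1.58 Å at the transition state. On that distance, the forecast of 1.35 Å for N3-H3 was 0.23 Å too short. The amino end gives a matching pair of values, N6-H6 measuring 1.02 Å in the reactant and N6-H6 measuring 1.55 Å at the transition state. The ring bond shows C9-C8 measuring 1.53 Å in the reactant and C9-C8 measuring 1.84 Å at the transition state.

Lengths are one measure; bond orders are another. Among the breaking bonds, N3-H3 has made 67% of its change in bond order, and N6-H6 has made 65% of its change in bond order. For the carbon-carbon bond of the ring, C9-C8 has made 47% of its change in bond order, and for the new bond, H6-H3 has made 57% of its change in bond order. At the transition state, N3-H3 is further along than C9-C8. The two bonds from carbon to nitrogen that remain in the chain appear as N6-C9 with a bond order of 1.46 at the transition state and C8-N3 with a bond order of 2.27. Over the whole set, the four forming and breaking bonds have made 59% of their change in bond order on average. Concerning where the saddle point lies, the blind forecast that the transition state would be central holds: the saddle point is central.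

The hydrogens themselves are worth a glance. The charges give H6 with a charge of 0.25 e in the reactant and H6 with a charge of 0.04 e at the transition state. Its partner has H3 with a charge of 0.24 e in the reactant and H3 with a charge of 0.06 e at the transition state. The motion at the saddle point comes with a single imaginary frequency of 1053i cm-1.

That leaves the energies, which answer your opening question. The step comes out with a 25.3 kcal/mol reaction energy. That is uphill, so at this level the forecaster's guess of a favourable reaction energy does not hold. Seen from the other side there is a reverse barrier of 45.7 kcal/mol above the products' complex. In the forward direction the computed result is a 71.0 kcal/mol barrier above the reactant. The blind forecast of 46.0 kcal/mol for the barrier was 25.0 kcal/mol too low.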